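The ring of atoms in which the bonds change is what I look for in `CC(C)[N:7]=[N+:8]=[N-:5].C[C:3](C1CC1)=[CH2:1]>>CC(C)[N:7]1[N:8]=[N:5][CH2:1][C@@:3]1(C)C1CC1`. At the saddle point the reacting atoms form a ring of five: N7, N8, N5, C1 and C3. On the left, the azide carries an isopropyl group on N7, and N5 is its free end. The alkene has a methylene end at C1, and C3 carries a methyl group and a cyclopropyl group. The step drawn here, read from left to right, is a 1,3-dipolar cycloaddition of an azide to an alkene.

Reading across to the right, two new bonds form, N7-C3 and N5-C1, and they close the ring of the product. N7-N8 drops to a single bond, and C3-C1 drops to a single bond.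

A barrier in a paper is always a barrier at some level, so I want to see what that means for this one saddle point. The saddle point and the minima on both sides were optimised at B3LYP-D3(BJ)/def2-SVP in gas phase, and every other level here is a single point on those structures. How high is the barrier at the geometry's own level? What does going to each of the other levels do to that number, and what becomes of the reaction energy?

One convention comes ahead of any number: unless something else is named, an energy here is an electronic energy at B3LYP-D3(BJ)/def2-SVP in the gas phase and a barrier is counted from the separated molecules.

I take the level names in order, beginning with the two that start like the geometry's own level. In electronic energy in the gas phase, the change from B3LYP-D3(BJ)/def2-SVP to B3LYP/6-31G(d)//B3LYP-D3(BJ)/def2-SVP raises the barrier, counted from the separated molecules, by 7.9 kcal/mol. Next, in electronic energy in the gas phase, the change from B3LYP-D3(BJ)/def2-SVP to B3LYP-D3(BJ)/def2-TZVP//B3LYP-D3(BJ)/def2-SVP raises the barrier, counted from the separated molecules, by 4.7 kcal/mol. Then come the two levels with other names. For the first of them, in electronic energy in the gas phase, the change from B3LYP-D3(BJ)/def2-SVP to PBE0-D3(BJ)/def2-SVP//B3LYP-D3(BJ)/def2-SVP moves the barrier, counted from the separated molecules, by 0.1 kcal/mol: the two values count as about the same. For the second, in electronic energy in the gas phase, the change from B3LYP-D3(BJ)/def2-SVP to ωB97M-V/def2-TZVP//B3LYP-D3(BJ)/def2-SVP raises the barrier, counted from the separated molecules, by 6.7 kcal/mol.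

Now the barriers themselves, in the same order of levels, with the geometry's own level at the head of the list. With the saddle point and the minima on both sides kept as optimised at B3LYP-D3(BJ)/def2-SVP, the barrier in electronic energy above the separated molecules in the gas phase comes to 13.4 kcal/mol at B3LYP-D3(BJ)/def2-SVP, 21.3 kcal/mol at B3LYP/6-31G(d), 18.1 kcal/mol at B3LYP-D3(BJ)/def2-TZVP, 13.5 kcal/mol at PBE0-D3(BJ)/def2-SVP and 20.1 kcal/mol at ωB97M-V/def2-TZVP.

The last question is the energy of the whole step, from the two starting molecules to the ring product. The geometry's own level gives a -26.6 kcal/mol reaction energy at B3LYP-D3(BJ)/def2-SVP in the gas phase, in electronic energy, between the separate, relaxed molecules of the two sides. The two levels named like it give a -18.0 kcal/mol reaction energy at B3LYP/6-31G(d)//B3LYP-D3(BJ)/def2-SVP in the gas phase, in electronic energy, between the separate, relaxed molecules of the two sides and a -18.8 kcal/mol reaction energy at B3LYP-D3(BJ)/def2-TZVP//B3LYP-D3(BJ)/def2-SVP in the gas phase, in electronic energy, between the separate, relaxed molecules of the two sides. The two remaining levels give a -34.3 kcal/mol reaction energy at PBE0-D3(BJ)/def2-SVP//B3LYP-D3(BJ)/def2-SVP in the gas phase, in electronic energy, between the separate, relaxed molecules of the two sides and a -29.4 kcal/mol reaction energy at ωB97M-V/def2-TZVP//B3LYP-D3(BJ)/def2-SVP in the gas phase, in electronic energy, between the separate, relaxed molecules of the two sides.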